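`CC(C)/[CH:4]=[S+:7]/[O-:6].C[C:9](c1ccco1)=[CH2:3]>>CC(C)[C@@H:4]1[S:7][O:6][C@:9](C)(c2ccco2)[CH2:3]1`

`CC(C)/[CH:4]=[S+:7]/[O-:6].CC[C:9](C)=[CH2:3]>>CC[C@@:9]1(C)[O:6][S:7][C@@H:4](C(C)C)[CH2:3]1`

One class holds both reactions shown: taken from left to right as drawn, either one is a 1,3-dipolar cycloaddition of a sulfine (a thiocarbonyl oxide) to an alkene.

One group separates the two reactions: the 2-furyl group of the 2-furyl member is an ethyl group in the ethyl member. On the left-hand side of each reaction stand two molecules. One is the same sulfine in both, with an isopropyl group on C4, a double bond between C4 and S7, and O6 on S7, drawn with a positive charge on S7 and a negative charge on O6. The other is an alkene with a methylene end, C3, double-bonded to C9, which holds a methyl group and the changed group. On the right-hand side stands one product, a ring of five atoms: C4, S7, O6, C9 and C3. The right-hand side has two bonds that the left-hand side lacks: C4-C3 forms and O6-C9 forms. C4-S7 drops to a single bond, C3-C9 drops to a single bond, and the two formal charges are gone. The changed group sits directly on C9, an atom whose bonds change: on the left-hand side a carbon of the alkene double bond, on the right-hand side the ring carbon bonded to O6 and C3. The 2-furyl group is attached through the furan carbon next to its oxygen, the ethyl group through its methylene carbon.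

The four reaction energies are computed at B3LYP-D3(BJ)/def2-SVP for the gas phase; either member's reaction energy is a difference between the separate, relaxed molecules of the two sides: right-hand side less left-hand side; reaction energies are ranked with their signs, the more negative being the lower, and not ranked at 1.0 kcal/mol or less apart; the four numbers rest on the structures optimised at B3LYP-D3(BJ)/def2-SVP, on which the harmonic frequencies are computed at the same level; in the zero-point-corrected energy each molecule's electronic energy is raised by the zero-point energy of its harmonic vibrations.

The reaction energies in electronic energy are -41.2 kcal/mol (the 2-furyl member) and -46.6 kcal/mol (the ethyl member): the ethyl member is lower in reaction energy by 5.4 kcal/mol.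

For the reaction energy in the zero-point-corrected energy the calculation returns -36.9 kcal/mol for the 2-furyl member and -42.1 kcal/mol for the ethyl member; the ethyl member's reaction energy is the lower of the two, by 5.2 kcal/mol.

On paper, the ethyl member's reaction forwards and the 2-furyl member's backwards add up to an exchange, whose energy is the ethyl member's reaction energy less the 2-furyl member's.

The 2-furyl member's reaction energy shifts by +4.3 kcal/mol between electronic energy and the zero-point-corrected energy; the ethyl member's shifts by +4.5 kcal/mol; the difference reads -5.4 kcal/mol in electronic energy and -5.2 kcal/mol in the zero-point-corrected energy and so changes by 0.2 kcal/mol.

In this class, where 480 pairs of 376 reactions are counted, this change of the kind of energy shifts a reaction energy by 4.8 kcal/mol and the difference within a pair by 0.2 kcal/mol, median sizes; in eight pairs out of ten the difference changes by at most 0.4 kcal/mol; a lower member can be named in electronic energy in 374 pairs: in the zero-point-corrected energy the same member is lower in 360, the other in none, and the call is too close in 14; this pair is part of that count.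

For a pair of the class that was not counted, the difference in electronic energy serves as the estimate in the zero-point-corrected energy, to within 0.4 kcal/mol eight times out of ten; the lower member stays the lower in 360 of 374 pairs that can be ranked; for a single reaction energy the median shift is 4.8 kcal/mol, two times the difference's 0.2 kcal/mol or more; the accuracy of the harmonic treatment is not what these counts test.

Carried over unchanged, this pair's difference would be off by 0.2 kcal/mol, within the 0.4 kcal/mol allowed; in electronic energy as in the zero-point-corrected energy, the lower reaction energy belongs to the ethyl member.

How often such an estimate holds was counted on some computed cases of the class; for further cases it may hold less often.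

Oxidised sulfur needs a larger basis than def2-SVP. The electronic reaction energies are better taken from ωB97M-V/def2-TZVP, which on the same geometries gives -34.0 kcal/mol for the 2-furyl member and -38.2 kcal/mol for the ethyl member.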